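A: Seeing `C=[CH:7][C@@H:4](N)[C:1]([NH2:2])=[O:9]` go to `NC=C=O` and `C=CN`, the forecaster thought of the ring that the reacting atoms must close. The forecaster reasoned that such a small cyclic arrangement would leave the orbitals poorly aligned for overlap.

B: Let me read the structures for myself. C4 carries an amino group, the vinyl carbon C7 and the carbonyl carbon C1. C1 carries O9 and the amide nitrogen N2. What has to change?

A: N2-C7 forms. C4-C7 breaks, and C1-N2 breaks. The vinyl group moves from carbon to nitrogen, and the piece that stays behind is a ketene with an amino group on C4.

B: Which atoms make up the ring?

A: C1, N2, C7 and C4, four atoms in all. O9 stands outside it.

B: What else went into the expected barrier?

A: The forecaster judged the amide nitrogen to be a weak nucleophile. It reasoned that the lone pair of that nitrogen would be shared with the carbonyl group. The forecaster thought that C7 would offer no electrophilic site, so that the forming bond should bring scant stabilisation at the start. It reasoned further that the products should be poorer in energy terms than the amide. From all this the forecaster expected a very costly step.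

B: And the geometry of the saddle point?

A: The forecaster argued that a step of this kind should have a late transition state. It expected the amide bond from carbon to nitrogen to be strongly stretched there, and it expected the new bond from nitrogen to the vinyl carbon to be fairly advanced.

B: Then to the calculation. How does the path run?

A: In the calculation, the path runs in one stage.

B: Take the new bond at the saddle point.

A: The optimised structure has an N2-C7 distance of 1.79 Å at the transition state, against an N2-C7 distance of 1.38 Å at the product end of the path. The blind forecast of 1.80 Å for N2-C7 at the transition state came out 0.01 Å too long, which counts as a hit.

B: Now the amide bond.

A: It starts from a C1-N2 distance of 1.36 Å at the reactant end of the path, and the saddle point shows a C1-N2 distance of 1.51 Å at the transition state. On that length, the forecast of 1.95 Å for C1-N2 came out 0.44 Å too long.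

B: The third bond, C4-C7?

A: Here the computed geometry has a C4-C7 distance of 1.51 Å at the reactant end of the path and then a C4-C7 distance of 2.07 Å at the transition state.

B: Lengths are one measure. What do the bond orders say?

A: A word on definitions: the bond orders are of Wiberg's kind, in the IAO basis and the charges are IAO charges, at B3LYP-D3(BJ)/def2-SVP. By that count, the bond order of C1-N2 at the transition state, 0.83, is larger than that of C4-C7, 0.44. The new bond comes with an N2-C7 bond order of 0.57 at the transition state.

B: How far along is each bond toward its product value?

A: N2-C7 has covered 48% of the way to its product bond order, and C4-C7 has covered 56% of the way to its product bond order. For the amide bond, C1-N2 has covered 35% of the way to its product bond order.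

B: And the three as a set?

A: On average the three forming and breaking bonds stand at 46% of their change in bond order, with a synchronicity of 0.88 at the transition state. As to where the saddle point lies on the path, the blind forecast that the transition state would be late does not hold: this is a central transition state.

B: Do the charges in the ring move?

A: The analysis finds C4 with a charge of -0.05 e at the reactant end of the path and C4 with a charge of -0.18 e at the transition state. On the nitrogen it finds N2 with a charge of -0.49 e at the reactant end of the path and N2 with a charge of -0.37 e at the transition state.

B: That leaves the energies. By what convention?

A: Throughout, energies are given in electronic energy at ωB97M-V/def2-TZVP//B3LYP-D3(BJ)/def2-SVP in the gas phase, unless something else is named, and a barrier is counted from the minimum at the reactant end of the path. The two ends of the path are separated by a 44.7 kcal/mol reaction energy in electronic energy between the minima at the two ends of the path at ωB97M-V/def2-TZVP//B3LYP-D3(BJ)/def2-SVP in the gas phase.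

B: How high is the climb?

A: The saddle point stands for a barrier of 97.5 kcal/mol in electronic energy above the minimum at the reactant end of the path at ωB97M-V/def2-TZVP//B3LYP-D3(BJ)/def2-SVP in the gas phase. The blind forecast of 66.0 kcal/mol for the barrier in electronic energy above the minimum at the reactant end of the path at ωB97M-V/def2-TZVP//B3LYP-D3(BJ)/def2-SVP in the gas phase came out 31.5 kcal/mol too low.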